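`CC(=O)[C:8]#[N+:4][O-:5].C/[CH:6]=[N:2]/c1ccc(Cl)cc1`

I need two new bonds, C8-N2 and O5-C6, in this reaction: `CC(=O)[C:8]#[N+:4][O-:5].C/[CH:6]=[N:2]/c1ccc(Cl)cc1>>CC(=O)[C:8]1=[N:4][O:5][C@@H:6](C)[N:2]1c1ccc(Cl)cc1`. The step drawn here, read from left to right, is a 1,3-dipolar cycloaddition of a nitrile oxide to an imine.

I read the left side now. In the nitrile oxide, C8 carries the acetyl group and is triple-bonded to N4. N4 carries a formal positive charge and O5 a formal negative charge. In the imine, N2 carries the chlorinated benzene ring and is double-bonded to C6. C6 carries a methyl group and a hydrogen.

Then the right side. C8 now has N4, N2 and the acetyl carbon around it. C6 has O5, N2, the methyl group and its hydrogen, and it is a stereocentre. The drawn product holds a five-membered ring. The formal charges are gone. No atom is lost: every atom on the left stands on the right.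

I count the other changes in the drawing. C8-N4 drops to a double bond. N2-C6 drops to a single bond. N4-O5 is drawn single on both sides, and I leave it there. Each new bond joins one molecule to the other. C8 and N2 make one link. O5 and C6 make the other.

Now I turn to the path. Unless something else is named, barriers are counted from the complex of the two partners and given in electronic energy, in the gas phase, at B3LYP-D3(BJ)/def2-SVP. By bond order is meant the Wiberg bond order in the IAO basis, by charge the IAO charge.

I watch C8 and N2, then O5 and C6. The point at 3% of the stretch of the path in which the bonds change has an electronic energy at B3LYP-D3(BJ)/def2-SVP in the gas phase of 9.2 kcal/mol above the complex of the two partners, with 2.37 Å for C8-N2 (bond order 0.08), 2.68 Å for O5-C6 (0.05).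

Where does the transition state lie? The transition state is reached at 26% of the stretch of the path in which the bonds change.

Is that early or late? Early or late is judged here by the bond orders: on average the two forming bonds have come 25% of their way at the transition state (early under 40%, late over 60%), which makes it early; the place on the way, in per cent of the stretch, is a second measure.

How high does it stand? The climb comes out as a barrier of 14.5 kcal/mol above the complex of the two partners, in electronic energy at B3LYP-D3(BJ)/def2-SVP in the gas phase. Beside it I set a barrier of 16.9 kcal/mol above the complex of the two partners, in electronic energy at ωB97M-V/def2-TZVP//B3LYP-D3(BJ)/def2-SVP in the gas phase.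

Do C8-N2 and O5-C6 change together or one after the other? Along the path C8-N2 changes before O5-C6. Along the path the bonds change in one stage.

Which of the two has come further at the transition state? C8-N2 is further along than O5-C6 at the transition state.

At what place in the stretch has each new bond made half of its change? C8-N2 has made half of its change by 34% of the stretch of the path in which the bonds change, and O5-C6 has made half of its change by 66% of that stretch.

I go back to C8 and N2, and to O5 and C6. The point at 49% of the stretch of the path in which the bonds change has an electronic energy at B3LYP-D3(BJ)/def2-SVP in the gas phase of 3.2 kcal/mol above the complex of the two partners, with 1.58 Å for C8-N2 (bond order 0.84), 2.28 Å for O5-C6 (0.32). The path goes on beyond the point at 49% of that stretch: the energy there is still 28.9 kcal/mol above the minimum at the product end of the path. The calculation gives a reaction energy that comes to -25.7 kcal/mol between the minima at the two ends of the path, in electronic energy at B3LYP-D3(BJ)/def2-SVP in the gas phase.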